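The forecaster saw the structures, the bonds that change, the level, the medium and the question. It saw no number of the calculation. I start from the same place, with the drawing. I write the step down: `[CH2:6]=[NH+:1][CH2-:8].C[C:2]#[C:4]c1ccc(Br)cc1>>C[C:2]1=[C:4](c2ccc(Br)cc2)[CH2:8][NH:1][CH2:6]1`. As drawn, from left to right, this step is a 1,3-dipolar cycloaddition of an azomethine ylide to an alkyne. Partner A is `[CH2:6]=[NH+:1][CH2-:8]`, which bears N1, C6 and C8, and partner B is `C[C:2]#[C:4]c1ccc(Br)cc1`, which bears C2 and C4.

I read the structures. N1 stands between C6 and C8. N1 carries the formal positive charge and C8 the formal negative one. C6 is double-bonded to N1. In partner B, C2 and C4 share the triple bond. C2 carries a methyl group and C4 carries the para-bromophenyl ring. Two bonds must form: C6-C2 and C8-C4. C6-N1 drops to a single bond. C2-C4 is drawn as a double bond in the product. So a ring of five atoms closes, made of C2, C4, C8, N1 and C6.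

Now I retell the reasoning made from that drawing alone. The forecaster reasoned that the unsubstituted dipole was high in energy and strongly nucleophilic. The barrier should therefore be low. The forecaster judged the alkyne a somewhat poor partner, with no activating group and a stiff triple bond. That should keep the barrier from vanishing. The forecaster then settled on a definite figure for the climb above the complex. On the two new bonds, the forecaster reasoned that the aryl ring would stabilise negative or radical character building at C4. The ylide end should then bond to C2 in preference. C6-C2 should be the shorter distance at the saddle point, and C8-C4 should stay the longer one. The forecaster expected an early transition state because the dipole was so reactive and the step so strongly exothermic.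

I turn to the calculation and begin with the saddle point itself. It has a single imaginary frequency of 269i cm-1. Along the path the bonds change in one stage. I look at one forming bond at a time. The optimised structure has C6-C2 measuring 2.40 Å at the transition state. The forecast of 2.25 Å for C6-C2 proved 0.15 Å too short, which counts as a hit. The other forming bond comes next, and the same structure has C8-C4 measuring 2.60 Å. The forecast of 2.40 Å for C8-C4 proved 0.20 Å too short. For scale, the path ends with C6-C2 measuring 1.52 Å at the product end of the path and C8-C4 measuring 1.53 Å. What does the motion over the saddle look like? Of the stretching of the two forming bonds in the imaginary mode, C6-C2 makes up 68%, and of the stretching of the two forming bonds in the imaginary mode, C8-C4 makes up 32%.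

Now the climb. Unless something else is named, an energy here is an electronic energy at ωB97M-V/def2-TZVP on geometries from B3LYP-D3(BJ)/def2-SVP in the gas phase and a barrier is counted from the complex of the two partners. On the geometries optimised at B3LYP-D3(BJ)/def2-SVP, the saddle point's and those of the minima on both sides, the barrier in electronic energy above the complex of the two partners in the gas phase comes to 4.3 kcal/mol at B3LYP-D3(BJ)/def2-SVP, 5.0 kcal/mol at B3LYP/6-31G(d), 3.0 kcal/mol at B3LYP-D3(BJ)/6-31G(d), 3.6 kcal/mol at PBE0-D3(BJ)/def2-TZVP and 5.6 kcal/mol at ωB97M-V/def2-TZVP. The blind forecast of 7.5 kcal/mol for the barrier in electronic energy above the complex of the two partners at ωB97M-V/def2-TZVP//B3LYP-D3(BJ)/def2-SVP in the gas phase proved 1.9 kcal/mol too high, which counts as a hit. The energy balance of the whole step is a reaction energy that comes to -82.2 kcal/mol between the minima at the two ends of the path, in electronic energy at ωB97M-V/def2-TZVP//B3LYP-D3(BJ)/def2-SVP in the gas phase.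

Next I ask which way the electrons go. I set the frontier orbitals side by side: the HOMO of partner A at -4.3 eV at B3LYP-D3(BJ)/def2-SVP and the LUMO of partner B at -1.2 eV at B3LYP-D3(BJ)/def2-SVP. Then the other pair: the HOMO of partner B at -6.2 eV at B3LYP-D3(BJ)/def2-SVP and the LUMO of partner A at 0.1 eV at B3LYP-D3(BJ)/def2-SVP. The gap from the HOMO of partner B to the LUMO of partner A at B3LYP-D3(BJ)/def2-SVP, 6.3 eV, is larger than the gap from the HOMO of partner A to the LUMO of partner B at B3LYP-D3(BJ)/def2-SVP, 3.2 eV. I need one convention for the next step. Charges are IAO charges and bond orders are Wiberg bond orders in the IAO basis, at B3LYP-D3(BJ)/def2-SVP. I follow the charge across. Partner A has given up 0.17 e of charge at the transition state, and partner B has taken up 0.17 e of charge at the transition state.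

How far along is the structure at the saddle? I read the forming bonds in the calculation, which has a bond order of 0.23 for C6-C2 at the transition state and a bond order of 0.16 for C8-C4. The bonds of the two partners stand at a bond order of 1.33 for C6-N1, a bond order of 2.52 for C2-C4 and a bond order of 1.40 for N1-C8. I put those orders on the scale of the whole path. C6-C2 has made 22% of its change in bond order, and C8-C4 has made 15% of its change in bond order. The two forming bonds have made 19% of their change in bond order on average. The blind forecast that the transition state would be early holds: this is an early transition state.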